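When `Fc1ccc([N:3]=[N+:4]=[N-:8])cc1` adds across the double bond of `C/[CH:5]=[CH:9]\[N+](=O)[O-]`, which nitrogen ends up on the nitro-bearing carbon, and does the calculation separate the two orientations?

The answer starts from the atoms. In the azide the chain runs N3, N4, N8, with the fluorophenyl ring on N3, N8 at the free end and N4 between them. The alkene has the methyl group on C5 and the nitro group on C9. N3 and N8 each take one alkene carbon, and there are two ways to pair them.

The nitro-bearing carbon at terminal nitrogen path is drawn `Fc1ccc([N:3]=[N+:4]=[N-:8])cc1.C/[CH:5]=[CH:9]\[N+](=O)[O-]>>C[C@H:5]1[N:3](c2ccc(F)cc2)[N:4]=[N:8][C@H:9]1[N+](=O)[O-]`. N3-C5 and N8-C9 form, and the product is `C[C@@H]1[C@H]([N+](=O)[O-])N=NN1c1ccc(F)cc1`. The nitro-bearing carbon at substituted nitrogen path is drawn `Fc1ccc([N:3]=[N+:4]=[N-:8])cc1.C/[CH:5]=[CH:9]\[N+](=O)[O-]>>C[C@@H:5]1[N:8]=[N:4][N:3](c2ccc(F)cc2)[C@@H:9]1[N+](=O)[O-]`. Here N3-C9 and N8-C5 form, and the product is `C[C@@H:5]1[N:8]=[N:4][N:3](c2ccc(F)cc2)[C@@H:9]1[N+](=O)[O-]`. On each path two bonds form, and C5-C9 and N3-N4 each drop to a single bond. No bond breaks in the drawing of either path. Each product holds a ring of five atoms: C5, C9 and the three nitrogens. In one product N3 is joined to the methyl-bearing carbon, in the other to the nitro-bearing carbon.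

The bond orders are of Wiberg's kind, in the IAO basis and the charges are IAO charges, at B3LYP-D3(BJ)/def2-SVP. The fork leaves three questions. How far has each new bond come at each transition state? What barrier does each path have? What can be set side by side at the two transition states?

Begin with the pairing in which N8 meets the carbon with the nitro group and N3 meets the carbon with the methyl group. The optimised structure has 2.09 Å for N3-C5 and 2.13 Å for N8-C9 at the transition state of the nitro-bearing carbon at terminal nitrogen path. Are these two new bonds at the same stage? At the transition state of the nitro-bearing carbon at terminal nitrogen path, N3-C5 and N8-C9 are about equally far along.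

Now take the other pairing, in which N3 meets the carbon with the nitro group and N8 meets the carbon with the methyl group. Its saddle point has 2.17 Å for N3-C9 and 1.98 Å for N8-C5 at the transition state of the nitro-bearing carbon at substituted nitrogen path. Which of these two bonds has come further? N8-C5 is further along than N3-C9 at the transition state of the nitro-bearing carbon at substituted nitrogen path. Where do the two saddle points stand along their paths? The transition state is early in both paths.

Next come the heights of the two saddle points. What follows is electronic energy at ωB97M-V/def2-TZVP on geometries from B3LYP-D3(BJ)/def2-SVP in the gas phase, with each barrier counted from the separated molecules, wherever nothing else is named. The two paths can now be set beside each other: the barrier in electronic energy above the separated molecules at ωB97M-V/def2-TZVP//B3LYP-D3(BJ)/def2-SVP in the gas phase on the nitro-bearing carbon at terminal nitrogen path, 17.1 kcal/mol, and that on the nitro-bearing carbon at substituted nitrogen path, 18.1 kcal/mol, are about the same. Put as a single gap, the barrier in electronic energy above the separated molecules at ωB97M-V/def2-TZVP//B3LYP-D3(BJ)/def2-SVP in the gas phase of the nitro-bearing carbon at substituted nitrogen path and that of the nitro-bearing carbon at terminal nitrogen path lie 1.0 kcal/mol apart, which counts as about the same. Does either orientation stand apart on this evidence? The nitro-bearing carbon at terminal nitrogen path and the nitro-bearing carbon at substituted nitrogen path lie too close to name a winner.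

What else can be compared at the saddle points? The charges come next, beginning with the nitrogens that take up the new bonds. The two paths are about the same in the charge on N3 and the charge on N8, all at the transition state. The alkene carbons carry a charge of -0.06 e on C5 at the transition state of the nitro-bearing carbon at terminal nitrogen path and a charge of -0.13 e on C9. With the other pairing they carry a charge of -0.09 e on C9 at the transition state of the nitro-bearing carbon at substituted nitrogen path and a charge of -0.09 e on C5.

Past the saddle points stand the two ring products. Where does each lie relative to the separated molecules? The reaction energy in electronic energy between the separate, relaxed molecules of the two sides at ωB97M-V/def2-TZVP//B3LYP-D3(BJ)/def2-SVP in the gas phase on the nitro-bearing carbon at substituted nitrogen path, -33.6 kcal/mol, is lower than that on the nitro-bearing carbon at terminal nitrogen path, -28.4 kcal/mol.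

And the barriers from the method that supplied the geometries? The barrier in electronic energy above the separated molecules at B3LYP-D3(BJ)/def2-SVP in the gas phase on the nitro-bearing carbon at terminal nitrogen path, 12.0 kcal/mol, and that on the nitro-bearing carbon at substituted nitrogen path, 11.7 kcal/mol, are about the same.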